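`Clc1ccccc1[N:6]=[N+:7]=[N-:1].c1coc([C:5]#[CH:2])c1`

The bonds we have to make are N6-C5 and N1-C2, and we write them into the whole reaction on the board: `Clc1ccccc1[N:6]=[N+:7]=[N-:1].c1coc([C:5]#[CH:2])c1>>Clc1ccccc1-[n:6]1[n:7][n:1][cH:2][c:5]1-c1ccco1`. Let us read the two partners slowly. In `[N-:1]=[N+:7]=[N:6]c1ccccc1Cl` a chain of three nitrogens runs from N6, which is bonded to the chlorinated benzene ring, through N7, with its formal plus charge, to N1, with its formal minus charge. The chlorine stands on the ring carbon next to the one that carries N6. In `[CH:2]#[C:5]c1ccco1` a triple bond joins C5 and C2; C2 carries a hydrogen and C5 carries the furan ring. So N1 has to reach C2, and N6 has to reach C5. The drawn product, `Clc1ccccc1-[n:6]1[n:7][n:1][cH:2][c:5]1-c1ccco1`, holds a five-membered ring of three nitrogens and two carbons, with the chlorinated benzene ring and the furan ring on neighbouring ring atoms. We note that N7-N1 and C5-C2 stay bonded as drawn, both now inside that ring, and that C2 keeps its hydrogen.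

The step drawn here, read from left to right, is a 1,3-dipolar cycloaddition of an azide to an alkyne.

To talk about energies we fix our convention: the level is B3LYP-D3(BJ)/def2-SVP in the gas phase, the energies are given in electronic energy and a barrier is counted from the complex of the two partners, unless something else is named. And for the bonds, by bond order is meant the Wiberg bond order in the IAO basis, by charge the IAO charge. The path has a single stage.

Our eyes go to the pairs N6-C5 and N1-C2 as we set out along the path: the point at 4% of the stretch of the path in which the bonds change has an electronic energy at B3LYP-D3(BJ)/def2-SVP in the gas phase of 13.8 kcal/mol above the complex of the two partners, with 2.50 Å for N6-C5 (bond order 0.07), 2.40 Å for N1-C2 (0.10).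

Where does the transition state lie? The transition state is reached at 28% of the stretch of the path in which the bonds change.

How high does it stand? For this climb the calculation gives a barrier that comes to 19.7 kcal/mol above the complex of the two partners, in electronic energy at B3LYP-D3(BJ)/def2-SVP in the gas phase. Right beside it we write a barrier that comes to 23.5 kcal/mol above the complex of the two partners, in electronic energy at ωB97M-V/def2-TZVP//B3LYP-D3(BJ)/def2-SVP in the gas phase.

How far have the bond changes come at that saddle point? Judged by how far the bond changes have come at the transition state, 22% on average (under 40% early, over 60% late), the transition state is early; the per cent of the stretch says where it lies on the way, which is another measure.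

Now we look once again at the atoms N6 and C5, and at N1 and C2: the point at 51% of the stretch of the path in which the bonds change has an electronic energy at B3LYP-D3(BJ)/def2-SVP in the gas phase of 9.5 kcal/mol above the complex of the two partners, with 2.10 Å for N6-C5 (bond order 0.46), 1.70 Å for N1-C2 (0.80). The point at 51% of that stretch is not the path's end: its energy stands 72.9 kcal/mol above the minimum at the product end of the path. For the step as a whole we write down a reaction energy that comes to -63.4 kcal/mol between the minima at the two ends of the path, in electronic energy at B3LYP-D3(BJ)/def2-SVP in the gas phase.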